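What the forecaster looked at first was the drawn reaction, `[BH3-:5][NH3+:6].c1coc([N:2]=[CH2:7])c1>>[BH2:5][NH2:6].c1coc([NH:2][CH3:7])c1`. As drawn, from left to right, this step is a transfer of two hydrogens from an amine borane to an imine. Partner A is `[BH3-:5][NH3+:6]`, which bears H5, B5, N6 and H6, and partner B is `[CH2:7]=[N:2]c1ccco1`, which bears N2 and C7. In partner A, B5 is bonded to N6, with a formal minus charge on boron and a formal plus charge on nitrogen. Both B5 and N6 carry three hydrogens, of which only H5 and H6 move. In partner B, C7 carries two hydrogens and a double bond to N2, and N2 sits on a carbon of a five-membered ring that holds one oxygen. The bonds H6-N2 and H5-C7 form, H6-N6 and B5-H5 break, and C7-N2 drops to a single bond. On the product side, B5 and N6 stay joined in `[BH2:5][NH2:6]`, while N2 carries the former H6 and C7 carries the former H5 in `CNc1ccco1`.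

The forecaster reasoned that C7 would readily accept H5 because it carried only hydrogens. It expected that transfer to stand near the midpoint at the saddle point. The forecaster thought that the ring on N2 would delocalise the nitrogen lone pair and lower its basicity. N2 should therefore be a reluctant acceptor of H6. The forecaster pictured H6 still close to N6 at the saddle point, and H6-N2 should remain long. It concluded that a strongly downhill step with H5 near the midpoint and H6 lagging would have an early transition state. The forecaster argued that H5 would go as a hydride and H6 as a proton, so the transition state should carry little net charge separation. It reasoned that this and the open carbon end would help the barrier. The forecaster thought that the weak basicity of N2 and the breaking of a boron-hydrogen bond would push the barrier up.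

With that reasoning laid out, the optimised structures can speak, geometry ahead of energy. Around H6, the calculated path has H6-N6 measuring 1.04 Å at the reactant end of the path and H6-N6 measuring 1.16 Å at the transition state. The forecast of 1.15 Å for H6-N6 came out 0.01 Å too short, which counts as a hit. On the receiving side of the same hydrogen, the path ends with H6-N2 measuring 1.01 Å at the product end of the path, and its saddle point has H6-N2 measuring 1.46 Å at the transition state. The forecast of 1.55 Å for H6-N2 came out 0.09 Å too long, which counts as a hit. For the departure of H5 from boron, the calculation has B5-H5 measuring 1.23 Å at the reactant end of the path and B5-H5 measuring 1.39 Å at the transition state. For its arrival on carbon, the optimised structures hold H5-C7 measuring 1.11 Å at the product end of the path and H5-C7 measuring 1.40 Å at the transition state.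

Lengths give one view of the saddle point, and a second view comes next. The bond orders are of Wiberg's kind, in the IAO basis and the charges are IAO charges, at B3LYP-D3(BJ)/def2-SVP. On the two bonds being made, the bond order of H5-C7 at the transition state, 0.43, is larger than that of H6-N2, 0.29. On the two bonds being given up, the bond order of B5-H5 at the transition state, 0.51, is smaller than that of H6-N6, 0.60. The same structure carries a C7-N2 bond order of 1.36 at the transition state and a B5-N6 bond order of 0.91. Expressed as progress along each change, H5-C7 stands at 46% of its change in bond order, and B5-H5 stands at 48% of its change in bond order. For the pair of bonds at H6, H6-N2 stands at 25% of its change in bond order, and H6-N6 stands at 26% of its change in bond order. Along the path the bonds change in one stage, and on average the four forming and breaking bonds stand at 36% of their change in bond order at the transition state. The blind forecast that the transition state would be early holds: the transition state is early.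

The last question is the height of the climb and what it is made of. Energies are given in electronic energy at ωB97M-V/def2-TZVP//B3LYP-D3(BJ)/def2-SVP in the gas phase, unless something else is named, and a barrier is counted from the separated molecules. Over the whole step the calculation places a reaction energy of -32.8 kcal/mol in electronic energy between the separate, relaxed molecules of the two sides at ωB97M-V/def2-TZVP//B3LYP-D3(BJ)/def2-SVP in the gas phase. Each partner pays for its shape at the saddle point, and the electronic distortion energy of partner B at B3LYP-D3(BJ)/def2-SVP in the gas phase, 9.0 kcal/mol, is smaller than that of partner A, 20.9 kcal/mol. Set against that cost is an electronic interaction energy of -27.9 kcal/mol between the two distorted partners at the transition state at B3LYP-D3(BJ)/def2-SVP in the gas phase. The 20.9 kcal/mol of electronic energy to distort partner A, the 9.0 kcal/mol of electronic energy to distort partner B and the electronic interaction energy of -27.9 kcal/mol between them add up to the barrier of 2.0 kcal/mol in electronic energy above the separated molecules at B3LYP-D3(BJ)/def2-SVP in the gas phase. The climb on which this comparison rests is a barrier in electronic energy above the separated molecules at ωB97M-V/def2-TZVP//B3LYP-D3(BJ)/def2-SVP in the gas phase that comes to 8.8 kcal/mol. The blind forecast of 18.0 kcal/mol for the barrier in electronic energy above the separated molecules at ωB97M-V/def2-TZVP//B3LYP-D3(BJ)/def2-SVP in the gas phase came out 9.2 kcal/mol too high.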